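Reading the drawing `COB(OC)[CH:4]=[CH2:10].C[C:1](=[O:7])[O:2][OH:5]>>COB(OC)[C@@H:4]1[CH2:10][O:5]1.C[C:1]([OH:7])=[O:2]`, the reacting atoms lie in a vinyl group and a peroxy group: the vinyl group is on a boron atom that carries two methoxy groups, and the peroxy group is on an acetyl carbon. As drawn, from left to right, this step is an epoxidation of an alkene by a peracid (the Prilezhaev reaction). C4 carries one hydrogen and the boron atom; C10 is the methylene end of the alkene, with two hydrogens. In the peracid, O5 is the outer oxygen, holding H5 and bonded to O2, and O2 links to C1, which also bears the carbonyl oxygen O7 and a methyl group. The left side is two molecules: dimethyl vinylboronate and peracetic acid. The right side is two molecules as well: an epoxide carrying the dimethoxyboryl group, and acetic acid. The epoxide is a three-membered ring of two carbons and one oxygen. New on the product side are C10-O5, C4-O5 and H5-O7. Gone are O5-O2 and O5-H5. O5 passes from O2 to the two alkene carbons, and H5 passes from O5 to O7. C10-C4 drops to a single bond. O2-C1 rises to a double bond, and C1-O7 drops to a single bond. The energies are electronic, in the gas phase; both levels are run on one set of geometries, from B3LYP-D3(BJ)/def2-SVP; a reaction energy is the difference between the separate, relaxed molecules of the two sides. This step's reaction energy is -45.1 kcal/mol at B3LYP-D3(BJ)/def2-SVP and -42.4 kcal/mol at B3LYP-D3(BJ)/def2-TZVP: a shift of +2.7 kcal/mol. Among the 503 steps counted for this class, shifts run from +2.3 kcal/mol to +3.4 kcal/mol in eight cases of ten, with a median of +2.8 kcal/mol; this step is among those counted and lies inside that span. With a further step of this class in hand, the reaction energy at B3LYP-D3(BJ)/def2-TZVP is estimated as the one at B3LYP-D3(BJ)/def2-SVP plus 2.8 kcal/mol, allowing 0.6 kcal/mol, that span's farthest reach from its median; it is the shift's spread that the margin measures: how near either level comes to the true value is another matter. For this step the rule yields -45.1 kcal/mol plus 2.8 kcal/mol, that is -42.3 kcal/mol; at B3LYP-D3(BJ)/def2-TZVP the calculation gives -42.4 kcal/mol, 0.1 kcal/mol away, inside the margin.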